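In the reaction `FC(F)(c1c(N(C([CH2:6][Cl:3])=O)/N=N/c2ccc(cc2C(F)(F)F)Cl)ccc(Cl)c1)F.C(=O)(C[S-:8])OC>>C(F)(F)(c1cc(Cl)ccc1N(/N=N/c1c(C(F)(F)F)cc(cc1)Cl)C([CH2:6][S:8]CC(OC)=O)=O)F.[Cl-:3]`, two bonds change: C6-S8 forms and C6-Cl3 breaks. As drawn, the step is a displacement of chloride from a chloroacetamide by a thiolate. C6 is a methylene carbon that carries Cl3 and is joined to a carbonyl carbon. That carbonyl belongs to an amide whose nitrogen bears one aryl ring directly and a second one through a nitrogen-nitrogen double bond; each ring carries a chlorine and a trifluoromethyl group. S8 is the sulfur of the other partner; it bears the formal negative charge and is bonded to a methylene group next to a methyl ester. On the product side the negative charge stands on Cl3, as chloride, and S8 is a neutral sulfur between two methylene groups.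

The drawings leave several questions open. How long are the two bonds at the transition state, and how much bonding do they show there? Which partner gives up electrons? How high is the barrier?

For comparison, the computation gives a C6-Cl3 length of 1.82 Å at the path's start and C6-S8 measuring 1.81 Å at the end of the path. The saddle point has C6-S8 measuring 2.42 Å and C6-Cl3 at 2.21 Å in the transition state. Here, GFN2-xTB provided both the charges and the Wiberg bond orders. In these terms the same structure has a C6-S8 bond order of 0.33 at the transition state and a C6-Cl3 bond order of 0.51. Where does the charge go between the two partners? The thioglycolate thiolate has given up charge at the saddle point, and the substrate has taken up charge at the saddle point.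

That leaves the height of the saddle point. Behind both energies and geometries stands a neural network potential, OrbMol v2. For the energy, gas-phase free energy (low modes treated after Grimme, 1 atm and 298 K) is meant, measured from the two partners' complex, where nothing else is named. This step has a 9.1 kcal/mol barrier. The path began from a single initial conformer. The potential imitates ωB97M-V in def2-TZVPD.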